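`COC(=O)[C:6](/[CH:1]=[CH:8]\[CH:2]=[CH:5]\C)=[C:4]=O`

On the left, C6 carries the methyl ester group and is double-bonded to C4, the ketene carbon, which holds its oxygen by a second double bond; C5, at the other end of the chain, carries a methyl group and one hydrogen: `COC(=O)[C:6](/[CH:1]=[CH:8]\[CH:2]=[CH:5]\C)=[C:4]=O>>COC(=O)[C:6]1=[CH:1][CH:8]=[CH:2][C@@H:5](C)[C:4]1=O`. As drawn, from left to right, this step is a six-electron ring closure of a dienylketene to a cyclohexa-2,4-dienone. The reactant is an open chain in which C6 is joined to C1, and C1-C8 and C2-C5 are drawn as double bonds linked through the single bond C8-C2. The product is a six-membered carbon ring bearing a ketone and the methyl ester group. The one new bond is C4-C5, and it closes the ring. No bond between two atoms is lost outright. C4-C6 drops to a single bond, C6-C1 rises to a double bond, C1-C8 drops to a single bond, C8-C2 rises to a double bond and C2-C5 drops to a single bond. C4 is now a ketone carbon, bonded to its oxygen, C5 and C6. C5 is a stereocentre on the product side, drawn with one configuration, and holds its methyl group, its hydrogen, C2 and C4. A reaction energy is the difference between the reactant and the product, each at its lowest located minimum; both levels are run on one set of geometries, from B3LYP-D3(BJ)/def2-SVP; the comparison is of electronic energies in the gas phase. For this step the calculation gives a reaction energy of -17.4 kcal/mol at M06-2X/def2-TZVP and of -19.9 kcal/mol at ωB97M-V/def2-TZVP: a shift of -2.5 kcal/mol. For this class (127 counted steps), the same change of level shifts the reaction energy by -2.3 kcal/mol in the median, by -3.1 kcal/mol to -1.8 kcal/mol in eight of ten; among those counted, this step lies inside that span. With a further step of this class in hand, the estimate of the reaction energy at ωB97M-V/def2-TZVP is the value at M06-2X/def2-TZVP less 2.3 kcal/mol, give or take 0.8 kcal/mol, as far as that span reaches from the median; what the margin covers is the shift's spread among the counted steps, not the error of either level. For this step the rule yields -17.4 kcal/mol less 2.3 kcal/mol, that is -19.7 kcal/mol; at ωB97M-V/def2-TZVP the calculation gives -19.9 kcal/mol; the two values lie 0.2 kcal/mol apart, inside the margin.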